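Exam question: for the step `CO[C@@H]1[C@@H](C)[C@H:5]2[C:8](=O)[O:2][C@@H:4]1[CH:3]=[CH:9]2>>O=[C:8]=[O:2].CO[C@@H]1[C@@H](C)[CH:5]=[CH:9][CH:3]=[CH:4]1`, which number is "the barrier", and how high is it?

C5 carries the carbonyl carbon C8 and is bonded to the ring carbon that bears the methyl group. C4 carries the ring oxygen O2 and is bonded to the ring carbon that bears the methoxy group. C8 and O2 are joined to each other, so they form a bridge between C5 and C4. The alkene carbons C3 and C9 form another link between these two atoms. Two bonds break, C5-C8 and C4-O2, and C8 and O2 leave as one molecule. In that molecule O2-C8 rises to a double bond. In the remaining ring, C5-C9 rises to a double bond, C3-C4 rises to a double bond, and C9-C3 drops to a single bond.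

As drawn, from left to right, this step is a retro-Diels-Alder loss of carbon dioxide from the bicyclic adduct of a 2-pyrone and an alkene.

How high is the saddle point of this step, and what number does each kind of energy give for it?

The setting, unless another is named: electronic energy, ωB97M-V/def2-TZVP//B3LYP-D3(BJ)/def2-SVP, the gas phase; a barrier is measured from the reactant at its lowest located minimum.

The starting figure for the step is a barrier of 38.9 kcal/mol at ωB97M-V/def2-TZVP//B3LYP-D3(BJ)/def2-SVP in the gas phase, in electronic energy, above the reactant at its lowest located minimum. With zero-point energy included, the step has a barrier of 36.4 kcal/mol at ωB97M-V/def2-TZVP//B3LYP-D3(BJ)/def2-SVP in the gas phase, in electronic energy with zero-point energy, above the reactant at its lowest located minimum. Enthalpy comes next, with a barrier of 36.8 kcal/mol at ωB97M-V/def2-TZVP//B3LYP-D3(BJ)/def2-SVP in the gas phase, in enthalpy, above the reactant at its lowest located minimum. The harmonic free energy then gives a barrier of 35.9 kcal/mol at ωB97M-V/def2-TZVP//B3LYP-D3(BJ)/def2-SVP in the gas phase, in free energy (harmonic, 1 atm), above the reactant at its lowest located minimum.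

The treatment of low modes after Grimme gives each vibration an entropy between that of a harmonic oscillator and that of a free rotor, closer to the rotor the softer the vibration, while zero-point energy and enthalpy stay harmonic. With this treatment the step has a barrier of 36.0 kcal/mol at ωB97M-V/def2-TZVP//B3LYP-D3(BJ)/def2-SVP in the gas phase, in free energy (low modes after Grimme, 1 atm), above the reactant at its lowest located minimum.

The remaining choice is the standard state. On the other standard state, the harmonic treatment gives a barrier of 35.9 kcal/mol at ωB97M-V/def2-TZVP//B3LYP-D3(BJ)/def2-SVP in the gas phase, in free energy (harmonic, 1 M), above the reactant at its lowest located minimum. The treatment of low modes on that standard state gives a barrier of 36.0 kcal/mol at ωB97M-V/def2-TZVP//B3LYP-D3(BJ)/def2-SVP in the gas phase, in free energy (low modes after Grimme, 1 M), above the reactant at its lowest located minimum.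

Where does the step lead? The step has a reaction energy of -3.6 kcal/mol at ωB97M-V/def2-TZVP//B3LYP-D3(BJ)/def2-SVP in the gas phase, in electronic energy, between the minima at the two ends of the path. The path shows a reaction energy of -6.7 kcal/mol at B3LYP-D3(BJ)/def2-SVP in the gas phase, in electronic energy, between the minima at the two ends of the path.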